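As drawn in `C[N:5]1[C:8](=O)[CH2:9][C@@H:4]1c1cccc(C#N)c1>>C[N:5]=[C:8]=O.N#Cc1cccc([CH:4]=[CH2:9])c1`, a methyl group sits on N5, a carbonyl oxygen on C8, two hydrogens on C9, and on C4 one hydrogen and an aryl ring that carries a cyano group meta to C4; C4 is a stereocentre. As drawn, from left to right, this step is a [2+2] cycloreversion of a beta-lactam to an alkene and an isocyanate. The lactam ring of `C[N:5]1[C:8](=O)[CH2:9][C@@H:4]1c1cccc(C#N)c1` holds four atoms, N5, C8, C9 and C4, in that order round the ring. The bond C9-C8, between the methylene carbon and the carbonyl carbon, breaks. In the same step the bond C4-N5, between the benzylic carbon and the ring nitrogen, breaks. These two bonds are opposite sides of the ring. Of the other two sides, N5-C8 rises to a double bond, which gives the isocyanate `C[N:5]=[C:8]=O`: N5 now bears the methyl group and C8, and C8 bears two double bonds. C9-C4 rises to a double bond, which gives the alkene `[CH2:9]=[CH:4]c1cccc(C#N)c1`: C4 now bears the aryl ring and one hydrogen, and C9 is a terminal methylene carbon. On geometries from B3LYP-D3(BJ)/def2-SVP throughout: electronic energies in the gas phase, with barriers from the reactant at its lowest located minimum. From B3LYP-D3(BJ)/def2-SVP to B3LYP-D3(BJ)/def2-TZVP this step's barrier goes from 49.9 kcal/mol to 45.3 kcal/mol: by -4.6 kcal/mol. The 43 steps of its class computed alike show -4.8 kcal/mol in the median for that change, eight of ten between -5.3 kcal/mol and -4.2 kcal/mol: this step lies inside that span. The barrier at B3LYP-D3(BJ)/def2-TZVP of a next step computed alike is estimated by its barrier at B3LYP-D3(BJ)/def2-SVP with the class's median added, give or take 0.6 kcal/mol: eight of ten or more of the counted steps lay inside. With nothing added this step's barriers at B3LYP-D3(BJ)/def2-SVP and at B3LYP-D3(BJ)/def2-TZVP lie 4.6 kcal/mol apart; adding the median gives 45.1 kcal/mol and leaves 0.2 kcal/mol: within the allowance. This step belongs to the 43 steps counted.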